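Start with what sits on the reacting carbons in `F/[CH:8]=[CH:6]/[CH:7]=[CH:5]/COC/[CH:3]=[CH:9]/F>>F[C@@H:8]1[CH:6]=[CH:7][C@@H:5]2COC[C@H:3]2[C@@H:9]1F`. C8 carries a fluorine, and it is one end of a four-carbon stretch with two double bonds: C8, C6, C7 and C5. C9 carries the other fluorine, and C3 and C9 are the two carbons of the third double bond. On C5 stands a methylene, then comes the ether oxygen, then a second methylene, and that short tether ends at C3. Neither end of the tether carries anything else of note.

The step drawn here, read from left to right, is an intramolecular Diels-Alder reaction.

Two bonds form, C8-C9 and C5-C3. C6-C7 rises to a double bond, and C8-C6, C7-C5 and C9-C3 each drop to a single bond. The drawn product has a six-membered carbon ring fused to a five-membered ring that holds the oxygen. The transition state on this path is trans, and so is the ring fusion.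

The forecaster reasoned that the chain would have to fold and that the short tether would have to twist to bring C3 over C5. The trans arrangement was expected to demand more distortion than a relaxed cis fold, and that cost should add to the price of closing the ring. The forecaster judged that the fluorines would help little. The forecaster expected a barrier somewhat above that of an unactivated reaction between two separate molecules. On the product side, the forecaster reasoned that trading two pi bonds for two sigma bonds would release a good deal of energy. It argued that the trans-fused bicycle would give some of that energy back.

To put a figure on the climb, note that unless something else is named, an energy here is an electronic energy at ωB97M-V/def2-TZVP on geometries from B3LYP-D3(BJ)/def2-SVP in the gas phase and a barrier is counted from the reactant at its lowest located minimum. For this trans path the calculation finds a barrier of 31.4 kcal/mol above the reactant at its lowest located minimum, in electronic energy at ωB97M-V/def2-TZVP//B3LYP-D3(BJ)/def2-SVP in the gas phase. The blind forecast of 28.0 kcal/mol for the barrier in electronic energy above the reactant at its lowest located minimum at ωB97M-V/def2-TZVP//B3LYP-D3(BJ)/def2-SVP in the gas phase turned out 3.4 kcal/mol too low.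

The same saddle point can be counted from a second starting point. That count gives a barrier of 26.5 kcal/mol above the minimum at the reactant end of the path, in electronic energy at ωB97M-V/def2-TZVP//B3LYP-D3(BJ)/def2-SVP in the gas phase.

Next, keep the geometries and change only the method used for the energy. On the geometries optimised at B3LYP-D3(BJ)/def2-SVP, the saddle point's and those of the minima on both sides, the barrier in electronic energy above the reactant at its lowest located minimum in the gas phase comes to 27.2 kcal/mol at B3LYP-D3(BJ)/def2-SVP, 30.2 kcal/mol at M06-2X/6-311+G(d,p), 29.5 kcal/mol at M06-2X/6-31G(d), 32.6 kcal/mol at ωB97X-D/6-311+G(d,p) and 31.4 kcal/mol at ωB97M-V/def2-TZVP. Each of those figures can be set against the one from the level that supplied the geometries. Taking the shifts in turn, from B3LYP-D3(BJ)/def2-SVP to M06-2X/6-311+G(d,p)//B3LYP-D3(BJ)/def2-SVP the barrier, counted from the reactant at its lowest located minimum, rises by 3.0 kcal/mol; both barriers are in electronic energy in the gas phase. Next in the row, from B3LYP-D3(BJ)/def2-SVP to M06-2X/6-31G(d)//B3LYP-D3(BJ)/def2-SVP the barrier, counted from the reactant at its lowest located minimum, rises by 2.3 kcal/mol; both barriers are in electronic energy in the gas phase. Last of the three, from B3LYP-D3(BJ)/def2-SVP to ωB97X-D/6-311+G(d,p)//B3LYP-D3(BJ)/def2-SVP the barrier, counted from the reactant at its lowest located minimum, rises by 5.4 kcal/mol; both barriers are in electronic energy in the gas phase.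

That leaves where the step ends up, at the bicycle.

The step has a reaction energy of -36.6 kcal/mol between the minima at the two ends of the path, in electronic energy at ωB97M-V/def2-TZVP//B3LYP-D3(BJ)/def2-SVP in the gas phase. The path shows a reaction energy of -30.6 kcal/mol between the minima at the two ends of the path, in electronic energy at B3LYP-D3(BJ)/def2-SVP in the gas phase. The calculation gives a reaction energy of -36.5 kcal/mol between the reactant and the product, each at its lowest located minimum, in electronic energy at ωB97M-V/def2-TZVP//B3LYP-D3(BJ)/def2-SVP in the gas phase. The blind forecast of -31.0 kcal/mol for the reaction energy in electronic energy between the reactant and the product, each at its lowest located minimum at ωB97M-V/def2-TZVP//B3LYP-D3(BJ)/def2-SVP in the gas phase turned out 5.5 kcal/mol too high.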